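How high is the climb to close a five-membered ring across a carbon-oxygen double bond? The step as drawn is `N#CC[C:5]#[N+:3][S-:6].C[C:2](c1c(F)c(F)c(F)c(F)c1F)=[O:4]>>C[C@:2]1(c2c(F)c(F)c(F)c(F)c2F)[S:6][N:3]=[C:5](CC#N)[O:4]1`. The step drawn here, read from left to right, is a 1,3-dipolar cycloaddition of a nitrile sulfide to a carbonyl group. Partner A is `N#CC[C:5]#[N+:3][S-:6]`, which bears N3, C5 and S6, and partner B is `C[C:2](=[O:4])c1c(F)c(F)c(F)c(F)c1F`, which bears C2 and O4.

Reading the drawing, two bonds form, C5-O4 and S6-C2, and the new ring holds C2, S6, N3, C5 and O4. O4-C2 drops to a single bond, and C5-N3 drops to a double bond. C2 carries a methyl group and a pentafluorophenyl ring; C5 carries a methylene with a cyano group on it. Sulfur has to reach the carbonyl carbon, and the carbonyl oxygen has to reach C5. Three things are open from the drawing: what the saddle point looks like, which partner hands over charge, and what the bending costs.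

How long are the two new bonds at the saddle point? The optimised structure has 1.90 Å for C5-O4 and 2.66 Å for S6-C2 at the transition state. The finished ring has C5-O4 at 1.36 Å at the product end of the path and S6-C2 at 1.91 Å. Charges are IAO charges and bond orders are Wiberg bond orders in the IAO basis, at B3LYP-D3(BJ)/def2-SVP.

How far has each new bond come? The bond order of C5-O4 at the transition state, 0.34, and that of S6-C2, 0.32, are about the same, and the two forming bonds have made 34% of their change in bond order on average at the transition state. Where on the path does that put the saddle point? This is an early transition state, and the path has a single stage.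

Which partner hands over charge on the way there? Partner A has given up 0.12 e of charge at the transition state, and partner B has taken up 0.12 e of charge at the transition state. At the sulfur atom the calculation has -0.12 e on S6 at the reactant end of the path and -0.01 e on S6 at the transition state.

What does it cost to bend each partner into shape? For the energies, unless something else is named, an energy here is an electronic energy at ωB97M-V/def2-TZVP on geometries from B3LYP-D3(BJ)/def2-SVP in the gas phase and a barrier is counted from the complex of the two partners. The electronic distortion energy of partner A at B3LYP-D3(BJ)/def2-SVP in the gas phase, 18.8 kcal/mol, is larger than that of partner B, 6.8 kcal/mol. Against that bill stands an electronic interaction energy of -27.1 kcal/mol between the two distorted partners at the transition state at B3LYP-D3(BJ)/def2-SVP in the gas phase.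

So how high is the climb? The step comes out with a barrier of 14.2 kcal/mol in electronic energy above the complex of the two partners at ωB97M-V/def2-TZVP//B3LYP-D3(BJ)/def2-SVP in the gas phase. And where does it end? The path closes with a -30.2 kcal/mol reaction energy in electronic energy between the minima at the two ends of the path at ωB97M-V/def2-TZVP//B3LYP-D3(BJ)/def2-SVP in the gas phase.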